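How high a barrier stands between this aryl radical and its new ring? Here is the step on the board: `c1c2c(OCCO2)cc(-c2cc(F)[c:8]c(N(C(c3sc4CNCCc4n3)=O)C[CH:9]=[CH2:3])c2C)c1>>C1Oc2cc(ccc2OC1)-c1cc(F)[c:8]2[C@@H:9](CN(c2c1C)C(=O)c1sc2CNCCc2n1)[CH2:3]`. In kind, the step is a closure of a five-membered ring by an aryl radical onto an allyl group.

Now read the drawing with me. C8 is the ring carbon that bears the radical. On one side it has the ring carbon carrying fluorine, and on the other the ring carbon carrying the nitrogen. That nitrogen also holds a carbonyl group and the allyl group: a methylene joined to C9, with C9 doubly bonded to the terminal carbon C3. Which carbon of the double bond does C8 meet? C9, the inner one, as drawn.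

Which bonds have to change? C9-C8 forms. C3-C9 becomes a single bond. Nothing breaks as drawn. In the product, C3 is a methylene carbon that carries the radical and hangs on C9 of the new ring.

Take the pictures side by side. Your reference for the double bond is a C3-C9 distance of 1.32 Å at the reactant end. What do the two bonds look like at the saddle point? The computation finds C9-C8 of length 2.30 Å in the transition state, with C3-C9 at 1.35 Å at the saddle point. The closed ring carries a C9-C8 separation of 1.52 Å at the path's product end, next to a C3-C9 distance of 1.48 Å at the product end.

Back to our question: what is the barrier? A neural network potential named OrbMol v2 supplied structures and energies. For the energies, the zero is the reactant-side minimum, with gas-phase free energy (298 K and 1 atm, low modes treated after Grimme). The ring closure faces a 2.6 kcal/mol barrier. And where does the step finish? It comes out with a -33.0 kcal/mol reaction energy between the two end minima. The barrier is that of a single initial conformer. The potential imitates ωB97M-V in def2-TZVPD.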